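`CC(C)/[CH:6]=[S+:8]/[O-:3].C[C:9](c1ncco1)=[CH2:7]>>CC(C)[C@@H:6]1[S:8][O:3][CH2:7][C@:9]1(C)c1ncco1`

`CC(C)/[CH:6]=[S+:8]/[O-:3].CC[C:9](C)=[CH2:7]>>CC[C@:9]1(C)[C@H:6](C(C)C)[S:8][O:3][CH2:7]1`

Taken from left to right as drawn, the one reaction is a 1,3-dipolar cycloaddition of a sulfine (a thiocarbonyl oxide) to an alkene and so is the other.

One change between the two structures: the oxazol-2-yl member carries an oxazol-2-yl group on C9, and the ethyl member carries an ethyl group there. Left-hand side, each member: two molecules. One is the same sulfine in both, with an isopropyl group on C6, a double bond between C6 and S8, a positive formal charge on S8 and a negative one on O3. The other is an alkene, C9 double-bonded to the methylene end C7, with a methyl group and the varied group on C9. Right-hand side, each member: one molecule, a five-membered ring running C6, S8, O3, C7, C9 and back to C6. For both members, two bonds form: C6-C9 and O3-C7. C6-S8 drops to a single bond, C9-C7 drops to a single bond, and the formal charges on S8 and O3 are gone. The varied group sits directly on C9, an atom whose bonds change. On the left C9 is an alkene carbon; on the right it is a ring carbon, bonded to C6 and C7.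

The reaction energies compared come from the single level B3LYP-D3(BJ)/def2-SVP, for the gas phase; which member has the lower, that is the more negative, reaction energy is said only for differences above 1.0 kcal/mol; structures are not part of the comparison: reactants and products are those of B3LYP-D3(BJ)/def2-SVP, and so are the harmonic frequencies; a reaction energy is, for both members, the difference between the separate, relaxed molecules of the two sides, left-hand side subtracted from right-hand side; the conditions behind a free energy are an ideal gas at 1 atm for each molecule, and 298.15 K; a product that is one molecule has less free motion than the two reactants had, and only the free energy counts that loss of entropy. For the reaction energy in electronic energy the calculation returns -38.5 kcal/mol for the oxazol-2-yl member and -39.6 kcal/mol for the ethyl member; the difference comes to 1.1 kcal/mol, and the lower value belongs to the ethyl member. Taken in free energy, the reaction energy is -19.1 kcal/mol in the oxazol-2-yl member's case and -20.3 kcal/mol in the ethyl member's, so that the ethyl member lies 1.2 kcal/mol lower. On paper, the ethyl member's reaction forwards and the oxazol-2-yl member's backwards add up to an exchange, whose energy is the ethyl member's reaction energy less the oxazol-2-yl member's. Between electronic energy and free energy the shifts in reaction energy are +19.4 kcal/mol for the oxazol-2-yl member, +19.3 kcal/mol for the ethyl member; with its sign, the difference is -1.1 kcal/mol before and -1.2 kcal/mol after the change, 0.1 kcal/mol apart. From 376 reactions of this class 480 pairs were formed and counted: a reaction energy shifts by 18.6 kcal/mol in the median, a difference by 0.5 kcal/mol (sizes only); eight in ten differences change by 1.0 kcal/mol at most; of 374 pairs with a lower member in electronic energy, that member is still the lower in free energy in 337, the other one in none, and the call is too close in 37; this pair was itself counted. For a pair of the class that was not counted, take the difference as it stands in electronic energy and use that value in free energy: eight pairs out of ten stay within 1.0 kcal/mol; in 337 of the 374 ranked pairs the lower member stays the same; for a single reaction energy the median shift is 18.6 kcal/mol, two times the difference's 0.5 kcal/mol or more; the accuracy of the harmonic treatment is not what these counts test. This pair's own difference changes by 0.1 kcal/mol between the two settings, within the rule's 1.0 kcal/mol; and the ethyl member keeps the lower reaction energy from electronic energy to free energy.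

How often such an estimate holds was counted on some computed cases of the class; for further cases it may hold less often.

A basis as small as def2-SVP describes oxidised sulfur poorly. The electronic reaction energies are better taken from ωB97M-V/def2-TZVP, which on the same geometries gives -30.8 kcal/mol for the oxazol-2-yl member and -31.3 kcal/mol for the ethyl member.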